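Come to the board and read this step with me: `N#Cc1cccc([C:8](=[O:6])[CH2:1][B:2]2OCCCO2)c1>>N#Cc1cccc([C:8]([O:6][B:2]2OCCCO2)=[CH2:1])c1`. The forecaster's first thought on seeing it was that boron would bridge C1 and O6 while it moves across. As drawn, from left to right, this step is a 1,3-shift of boron from carbon to oxygen in an alpha-boryl ketone.

What can you read off the drawing before any calculation? The ring on boron holds two oxygens. The aryl ring on C8 bears a cyano group meta to C8. At boron, B2-C1 breaks and B2-O6 forms. Between the other atoms, C1-C8 rises to a double bond and C8-O6 drops to a single bond.

Now put yourself in the forecaster's place. How high should the barrier be? The forecaster reasoned that the two ring oxygens would temper the pull of boron toward O6 and raise the barrier. The forecaster mistakenly thought that the meta cyano group should help boron engage O6, but that group withdraws electrons and makes O6 a weaker Lewis base. Conjugation of the new double bond with the aryl ring should ease the transition state in part. The forecaster concluded with one figure for the barrier from that balance.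

And the geometry? Boron should stand roughly midway between its two partners. The forecaster expected B2-C1 to be stretched at the transition state and B2-O6 to be still some way from its product length. The forecaster judged the transition state central on the strength of that symmetric bridging.

Now you can turn to the calculation, and you need its ground rules for that. Every energy here has this convention: the setting, unless another is named: free energy (low modes after Grimme, 1 M), ωB97M-V/def2-TZVP//B3LYP-D3(BJ)/def2-SVP, the gas phase, with a barrier measured from the minimum at the reactant end of the path. So how high is the climb? The calculation gives a barrier that comes to 25.5 kcal/mol above the minimum at the reactant end of the path, in free energy (low modes after Grimme, 1 M) at ωB97M-V/def2-TZVP//B3LYP-D3(BJ)/def2-SVP in the gas phase. The blind forecast of 19.0 kcal/mol for the barrier in free energy (low modes after Grimme, 1 M) above the minimum at the reactant end of the path at ωB97M-V/def2-TZVP//B3LYP-D3(BJ)/def2-SVP in the gas phase turned out 6.5 kcal/mol too low. For the step as a whole, it gives a reaction energy of -9.5 kcal/mol between the minima at the two ends of the path, in free energy (low modes after Grimme, 1 M) at ωB97M-V/def2-TZVP//B3LYP-D3(BJ)/def2-SVP in the gas phase.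

What do the bonds at boron look like? Take the carbon side. The optimised structures have a B2-C1 distance of 1.58 Å at the reactant end of the path and a B2-C1 distance of 1.88 Å at the transition state. The forecast of 1.85 Å for B2-C1 turned out 0.03 Å too short, which counts as a hit. Take the oxygen side next. Here the structures have a B2-O6 distance of 1.37 Å at the product end of the path and a B2-O6 distance of 1.58 Å at the transition state. The forecast of 1.82 Å for B2-O6 turned out 0.24 Å too long.

What about the charges on boron and the atom that it joins? One word on terms: by bond order is meant the Wiberg bond order in the IAO basis, by charge the IAO charge, at B3LYP-D3(BJ)/def2-SVP. The boron atom appears as B2 with a charge of 0.50 e at the reactant end of the path and B2 with a charge of 0.55 e at the transition state. The oxygen appears as O6 with a charge of -0.41 e at the reactant end of the path and O6 with a charge of -0.38 e at the transition state.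

How far has each bond come? The transition state carries a bond order of 0.64 for B2-O6 and a bond order of 0.51 for B2-C1. In the chain from C1 to O6, it carries a bond order of 1.30 for C1-C8 and a bond order of 1.32 for C8-O6. B2-O6 has covered 60% of the way to its product bond order, and B2-C1 has covered 45% of the way to its product bond order. The two forming and breaking bonds have made 52% of their change in bond order on average. The calculation also reports a synchronicity of 0.86 at the transition state. Along the path the bonds change in one stage. The blind forecast that the transition state would be central holds: the transition state is central.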